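Student: In `C=CC[N+:5](=[CH2:4])[O-:3].C[C:1]#[C:8]CO>>C=CC[N:5]1[CH2:4][C:8](CO)=[C:1](C)[O:3]1`, which bonds change, and how high is the barrier for this step?

Tutor: Let us start with the bonds. Two have to be made: C4-C8 forms, and O3-C1 forms. None has to break outright. C4-N5 drops to a single bond, and C8-C1 drops to a double bond. N5-O3 is drawn as a single bond on both sides of the arrow.

Now look at where those atoms stand. In `C=CC[N+:5](=[CH2:4])[O-:3]` the atoms O3, N5 and C4 form a chain: O3 is bonded to N5, and N5 is double-bonded to the methylene carbon C4. N5 bears a formal positive charge, O3 bears a formal negative charge, and N5 also carries an allyl group. So the two ends of this three-atom chain are O3 and C4. In `C[C:1]#[C:8]CO` the two atoms of the triple bond are C1, which bears a methyl group, and C8, which bears a hydroxymethyl group.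

Next, join the ends of the chain to the triple bond. C4 bonds to C8, and O3 bonds to C1. Three atoms from one molecule and two from the other close a ring. In `C=CC[N:5]1[CH2:4][C:8](CO)=[C:1](C)[O:3]1` that ring has five members, read round as N5, C4, C8, C1 and O3. C4 is a ring methylene, C8 and C1 share the ring's double bond, the hydroxymethyl group stands on C8, and the methyl group stands on C1. Neither N5 nor O3 bears a formal charge in the product. The allyl group on N5 is unchanged as drawn, and so is the hydroxyl group. Both new bonds belong to the same step, and at the saddle point the reacting atoms form a ring of five atoms.

So how much energy does it take to reach that saddle point?

No structure was relaxed in a solvent: each number there rests on single points at the gas-phase geometries and is set against the gas phase; energies are electronic, at B3LYP-D3(BJ)/def2-SVP, the barrier counted from the complex of the two partners; 0.5 kcal/mol or less counts as about the same. For this addition the calculation finds a barrier of 19.1 kcal/mol in the gas phase. With the conductor-like model, acetonitrile raises the barrier by 0.3 kcal/mol; toluene raises it by 0.2 kcal/mol: both count as about the same as in the gas phase. With SMD, acetonitrile lowers the barrier by 0.1 kcal/mol; toluene lowers it by 0.1 kcal/mol: both count as about the same as in the gas phase. The conductor-like model and SMD lie within 0.5 kcal/mol of each other in the barrier, for each solvent. The charges are IAO charges. The labelled atoms are O3, C4 and N5 of the three-atom chain and C1 and C8 of the triple bond; at them C4-C8 and O3-C1 form, C4-N5 drops to a single bond, C8-C1 drops to a double bond, and the computed order of N5-O3, drawn single on both sides, changes as well. The labelled atoms bear 0.22 e less charge, whatever its sign, at the transition state than at the reactant end of the path. In every 100 steps computed alike whose labelled atoms bear over 0.10 e less charge, signs aside, at the transition state, acetonitrile in the conductor-like model lowers the barrier in 31, raises it in 33 and leaves it about the same in 36: this step belongs to the 36 with about the same barrier; in SMD acetonitrile leaves this step's barrier about the same.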